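`Br[C:4]#[N+:7][O-:9].CN(Cc1ccccc1)[C:2]#[N:8]`

When one group is changed in the ring-forming reaction drawn below, which other quantity changes from member to member along with the barrier?

The position that varies is the group on C4, and four groups are tried there: bromo, trifluoromethyl, methyl and chloro. The four starting molecules are `[O-:9][N+:7]#[C:4]Br`, `[O-:9][N+:7]#[C:4]C(F)(F)F`, `C[C:4]#[N+:7][O-:9]` and `[O-:9][N+:7]#[C:4]Cl`. Each is a chain of C4, N7 and O9, with a triple bond between C4 and N7, a formal positive charge on N7 and a formal negative charge on O9. Each meets the same partner, `CN([C:2]#[N:8])Cc1ccccc1`, in which C2 is triple-bonded to N8 and singly bonded to an amine nitrogen that carries a methyl group and a benzyl group. With the bromo group and with labels on the reacting atoms, the reaction is drawn as `Br[C:4]#[N+:7][O-:9].CN(Cc1ccccc1)[C:2]#[N:8]>>CN(Cc1ccccc1)[c:2]1[o:9][n:7][c:4](Br)[n:8]1`.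

What all four share can be read off this drawing. Two new bonds form: C4-N8 and O9-C2. The ring of the product, here `CN(Cc1ccccc1)[c:2]1[n:8][c:4](Br)[n:7][o:9]1`, holds five atoms: C2, O9, N7, C4 and N8. C4-N7 and N8-C2, drawn as triple bonds in the reactants, both lie inside that ring in the product. At the transition state the reacting atoms likewise form a ring of five atoms.

What differs sits in one place. The varied group is bonded to C4, one of the atoms that takes up a new bond, and it stays outside the ring in the product. C2, the other carbon that takes up a new bond, keeps the amine nitrogen in every member. The drawings give two pairs. In the bromo and chloro members, a halogen atom is bonded directly to C4. In the trifluoromethyl and methyl members, a carbon atom is bonded to C4, and it bears three fluorine atoms in the one case and three hydrogen atoms in the other. In all four, N8 is the atom that takes up the bond to C4, and O9 the atom that takes up the bond to C2.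

How high is the barrier for each group? The setting, unless another is named: electronic energy, ωB97M-V/def2-TZVP//B3LYP-D3(BJ)/def2-SVP, the gas phase, with a barrier measured from the separated molecules. In the calculation, in rising order of the barrier in electronic energy above the separated molecules at ωB97M-V/def2-TZVP//B3LYP-D3(BJ)/def2-SVP in the gas phase: the chloro member, 9.1 kcal/mol; the bromo member, 10.5 kcal/mol, and the methyl member, 11.0 kcal/mol, and the trifluoromethyl member, 11.0 kcal/mol, about the same. The computed series spans a range of 1.9 kcal/mol between the lowest and the highest value of the barrier in electronic energy above the separated molecules at ωB97M-V/def2-TZVP//B3LYP-D3(BJ)/def2-SVP in the gas phase in the series.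

The next quantity to set beside these barriers is the reaction energy. What does each group give on the way to the ring product? For these four reactions, in rising order of the reaction energy in electronic energy between the separate, relaxed molecules of the two sides at ωB97M-V/def2-TZVP//B3LYP-D3(BJ)/def2-SVP in the gas phase: the chloro member, -79.3 kcal/mol; the bromo member, -75.9 kcal/mol; the trifluoromethyl member, -74.3 kcal/mol; the methyl member, -69.3 kcal/mol.

By bond order is meant the Wiberg bond order in the IAO basis, by charge the IAO charge, at B3LYP-D3(BJ)/def2-SVP. The next question concerns the two new bonds: how far has each come at the transition state? The transition state is early in all four members. The pair of new bonds can now be read member by member. C4-N8 stands at 24% of its change in bond order at the transition state of the bromo member, and O9-C2 stands at 12% of its change in bond order. C4-N8 stands at 30% of its change in bond order at the transition state of the trifluoromethyl member, and O9-C2 stands at 9% of its change in bond order. Put as a fact of that one member, at the transition state of the trifluoromethyl member, O9-C2 is less advanced than C4-N8. Turning to the methyl group, C4-N8 stands at 25% of its change in bond order at the transition state of the methyl member, and O9-C2 stands at 14% of its change in bond order. Then, with the chloro group, C4-N8 stands at 22% of its change in bond order at the transition state of the chloro member, and O9-C2 stands at 13% of its change in bond order.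

The final quantity is the charge at the transition state. Which charge does N8 carry, the atom that takes up the bond to C4? In rising order of the charge on N8 at the transition state: the methyl member, -0.34 e, and the chloro member, -0.33 e, and the bromo member, -0.32 e, about the same; the trifluoromethyl member, -0.28 e. C4, the atom that bears the varied group, stands at the other end of that bond. At this atom the calculation finds a charge of -0.03 e on C4 at the transition state of the bromo member and a charge of 0.04 e on C4 at the transition state of the trifluoromethyl member. Beside them stand a charge of 0.14 e on C4 at the transition state of the methyl member and a charge of 0.02 e on C4 at the transition state of the chloro member.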